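`c1ccc(/[CH:9]=[CH:1]/[CH2:5][N:6]=[N+:3]=[N-:7])cc1`

The bond to make is N7-C9, the bond to break is N6-C5, and here is the step that does both: `c1ccc(/[CH:9]=[CH:1]/[CH2:5][N:6]=[N+:3]=[N-:7])cc1>>c1ccc([C@H:9]([N:7]=[N+:3]=[N-:6])[CH:1]=[CH2:5])cc1`. The step drawn here, read from left to right, is a [3,3]-sigmatropic shift of an allylic azide (Winstein rearrangement).

What do you have on the left? The reactant `[N-:7]=[N+:3]=[N:6][CH2:5]/[CH:1]=[CH:9]/c1ccccc1` has a chain of three carbons, C9, C1 and C5 in a row. C9 carries a phenyl ring and one hydrogen, and a trans double bond joins it to C1. C1 carries one hydrogen. C5 is a methylene carbon, and it holds the azide through N6. Now walk along the azide. N6 is the nitrogen bound to carbon, N3 is the central nitrogen with the formal plus charge, and N7 is the terminal nitrogen with the formal minus charge. Count along the chain from C9: C1, C5, N6, N3, N7. You have six atoms in a row, and C9 and N7, the two ends of that row, are the pair that has to bond. Where does the break fall? In the middle of the row, at N6-C5. And the carbon frame? C1-C9 drops to a single bond, and C5-C1 rises to a double bond. What is new in the product `[CH2:5]=[CH:1][C@@H:9]([N:7]=[N+:3]=[N-:6])c1ccccc1`? C9 now bears the azide through N7, beside its phenyl ring, its hydrogen and C1, and it is a stereocentre, drawn with one configuration. C5 is a methylene end, double-bonded to C1. N6 is now the terminal nitrogen, with the formal minus charge.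

On geometries from B3LYP-D3(BJ)/def2-SVP throughout: electronic energies in the gas phase, with barriers from the reactant at its lowest located minimum. This step's barrier is 25.2 kcal/mol at B3LYP-D3(BJ)/def2-SVP and 27.9 kcal/mol at ωB97M-V/def2-TZVP: it moves by +2.7 kcal/mol. Among the 46 steps of its class computed alike the median move is +2.6 kcal/mol; between +2.3 kcal/mol and +3.3 kcal/mol lie eight of ten: this step lies inside that span. A next step of this class computed alike: its barrier at B3LYP-D3(BJ)/def2-SVP plus the class's median, give or take 0.7 kcal/mol, is what to expect at ωB97M-V/def2-TZVP: it held in eight of ten or more of these steps. On this step itself 25.2 kcal/mol with the median added gives 27.8 kcal/mol, 0.1 kcal/mol from the 27.9 kcal/mol at ωB97M-V/def2-TZVP: within that allowance; with nothing added the two barriers lie 2.7 kcal/mol apart; this step is itself among the 46 steps counted.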